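`COC(=O)C[N:9]=[N+:2]=[N-:8].c1coc([C:5]#[CH:4])n1>>COC(=O)C[n:9]1[n:2][n:8][c:5](-c2ncco2)[cH:4]1`

`COC(=O)C[N:9]=[N+:2]=[N-:8].c1cc([C:5]#[CH:4])ccn1>>COC(=O)C[n:9]1[n:2][n:8][c:5](-c2ccncc2)[cH:4]1`

The two reactions drawn here belong to one class: read from left to right, each is a 1,3-dipolar cycloaddition of an azide to an alkyne.

The azide is the same molecule in the oxazol-2-yl member and in the 4-pyridyl member, `COC(=O)C[N:9]=[N+:2]=[N-:8]`: a methyl ester whose methylene carbon carries a chain of three nitrogens, with N9 attached to that carbon, N2 in the middle and N8 at the free end. The partner in each member is a terminal alkyne, in which C4 carries the hydrogen and C5 carries the ring that gives the member its name. Two bonds form, N9-C4 and N8-C5, and no bond is drawn as breaking. C4 and C5, joined by a triple bond in the alkyne, remain bonded to each other in the product, and N9, N2 and N8 remain linked in their chain.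

The one group that is changed sits directly on C5, an atom that gains a bond. In the oxazol-2-yl member, `[CH:4]#[C:5]c1ncco1`, it is a five-membered ring of three carbons, one nitrogen and one oxygen, attached to C5 through the ring carbon between the nitrogen and the oxygen. In the 4-pyridyl member, `[CH:4]#[C:5]c1ccncc1`, it is a six-membered ring of five carbons and one nitrogen, attached through the carbon three ring bonds from that nitrogen. The products, `COC(=O)C[n:9]1[cH:4][c:5](-c2ncco2)[n:8][n:2]1` and `COC(=O)C[n:9]1[cH:4][c:5](-c2ccncc2)[n:8][n:2]1`, each contain a five-membered triazole ring made up of N9, N2, N8, C5 and C4, with the ester arm on N9, a hydrogen on C4 and the member's ring on C5.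

All barriers here are electronic energies in the gas phase; the geometries come from B3LYP-D3(BJ)/def2-SVP for both levels; at 1.0 kcal/mol or less a gap counts as too close to call; a barrier means, for both members, the height above the separated molecules.

At B3LYP/def2-SVP the calculation gives 21.2 kcal/mol for the oxazol-2-yl member and 19.8 kcal/mol for the 4-pyridyl member; the 4-pyridyl member's is the lower by 1.4 kcal/mol.

The oxazol-2-yl member comes to a barrier of 13.3 kcal/mol at B3LYP-D3(BJ)/def2-SVP, the 4-pyridyl member to one of 14.0 kcal/mol: 0.7 kcal/mol apart, and so too close to call.

The change from B3LYP/def2-SVP to B3LYP-D3(BJ)/def2-SVP moves the oxazol-2-yl member's barrier by -7.9 kcal/mol and the 4-pyridyl member's by -5.8 kcal/mol; the gap between the two, counted as the 4-pyridyl member's barrier less the oxazol-2-yl member's, changes from -1.4 kcal/mol to +0.7 kcal/mol, by 2.1 kcal/mol.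

Across 420 counted pairs of 327 reactions in this class, the median size of a barrier's move is 6.4 kcal/mol, that of a gap's move 0.6 kcal/mol; 1.4 kcal/mol or less is the move of eight gaps in ten; where the gap is called at B3LYP/def2-SVP, in 213 pairs, the order holds at B3LYP-D3(BJ)/def2-SVP in 163, turns in 7 and is too close to call in 43; this pair is among those counted.

As for a further pair of this class, carry the gap over from B3LYP/def2-SVP to B3LYP-D3(BJ)/def2-SVP unchanged and allow 1.4 kcal/mol, which covers eight cases of ten; a barrier by itself moves by 6.4 kcal/mol in the median, at least twice as far as a gap (0.6 kcal/mol); the 1.4 kcal/mol comes from the spread of the gaps' moves and says nothing of the error of either level.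

This pair's gap moves by 2.1 kcal/mol, beyond the allowance of 1.4 kcal/mol; the 4-pyridyl member has the lower barrier at B3LYP/def2-SVP; at B3LYP-D3(BJ)/def2-SVP the two are too close to call.

How often such an estimate holds was counted on some computed cases of the class; for further cases it may hold less often.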